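Which bonds have to be made and broken in `C[C:9](C)=[C:5]=O.COC[C:7]#[C:3]C>>COC[C:7]1=[C:3](C)[C:5](=O)[C:9]1(C)C`?

As drawn, from left to right, this step is a [2+2] cycloaddition of a ketene with an alkyne to a cyclobutenone.

Two bonds form: C9-C7 and C5-C3. Each joins a carbon of one molecule to a carbon of the other. One molecule is a ketene: C9 carries two methyl groups and has a double bond to C5, and C5 has a double bond to oxygen. The other is an alkyne: C3 carries a methyl group, and C7 carries a methoxymethyl group, a methylene carbon bonded to an oxygen that bears a methyl group. No atom leaves either molecule, and no bond has to break outright. C9-C5 drops to a single bond. C3-C7, a triple bond in the alkyne, is a double bond in the product. In the product, a ring of four carbons runs C9, C5, C3, C7, with C5 as its ketone carbon.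

Nothing was optimised in a solvent model: the gas-phase geometries are kept, and the energy in such a model is computed on them as they are; a barrier is counted from the separated molecules; all barriers rest on electronic energies from B3LYP-D3(BJ)/def2-SVP.

For this step the calculation gives a barrier of 16.5 kcal/mol in the gas phase and of 15.5 kcal/mol in a conductor-like polarizable continuum model of toluene: the change of medium shifts the barrier by -1.0 kcal/mol.

Looking at all 102 counted steps of this class, the median of the shifts is -0.9 kcal/mol, and -1.5 kcal/mol to -0.2 kcal/mol is the span of eight in ten; this step belongs to those counted and lies within that span.

When a further step of the class is taken up, the barrier in the gas phase less 0.9 kcal/mol serves as the estimate of the one in the conductor-like model of toluene; that estimate has a margin of 0.7 kcal/mol, the span's greatest distance from the median; what the margin covers is the shift's spread among the counted steps, not a model's error; at 0.7 kcal/mol the margin is over half of the median's 0.9 kcal/mol: the rule says which way the barrier shifts rather than how far.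

On the present step 16.5 kcal/mol less 0.9 kcal/mol comes out at 15.6 kcal/mol; in the conductor-like model of toluene the calculation finds 15.5 kcal/mol; the gap, 0.1 kcal/mol, lies inside the margin; with nothing taken off the gap would be 1.0 kcal/mol.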